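In `COC(=O)[N:6]=[N+:2]=[N-:4].COCC[C:8]#[CH:9]>>COCC[c:8]1[n:4][n:2][n:6](C(=O)OC)[cH:9]1`, the ester group sits on N6 of the azide `COC(=O)[N:6]=[N+:2]=[N-:4]`. C9 of the alkyne `[CH:9]#[C:8]CCOC` is the terminal carbon and bears a hydrogen, and C8 carries a chain that starts with a methylene. Two bonds form, N4-C8 and N6-C9. The azide is the same in both members, and the other alkyne is `[CH:9]#[C:8]COC(=O)OC`. The methylene on C8 bears a methoxymethyl group in one member and a methoxycarbonyloxy group in the other. The varied group stands one atom away from C8, which gains a bond.

The forecaster reasoned that the ester group would make the azide electron-poor. It reasoned that the filled orbitals of the alkyne would govern the reaction through the empty orbitals of the azide. An alkyne richer in electrons should then react more readily with such an azide. The oxygen of the methoxycarbonyloxy group, one carbon from C8, was thought to pull on the triple bond by induction. That pull should slightly deactivate the alkyne. The ether oxygen of the methoxymethyl member, two carbons from C8, should have a much weaker effect. The forecaster expected the methoxymethyl member to have the lower barrier. It reasoned that a purely inductive effect would limit the gap between the two barriers.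

Unless something else is named, an energy here is an electronic energy at ωB97M-V/def2-TZVP on geometries from B3LYP-D3(BJ)/def2-SVP in the gas phase and a barrier is counted from the separated molecules. The blind forecast that the methoxymethyl member would have the lower barrier does not hold: the barrier in electronic energy above the separated molecules at ωB97M-V/def2-TZVP//B3LYP-D3(BJ)/def2-SVP in the gas phase for the methoxycarbonyloxy member, 19.1 kcal/mol, is lower than that for the methoxymethyl member, 23.7 kcal/mol. On the size of the gap, the blind forecast of 1.2 kcal/mol for the gap by which the methoxymethyl member would lie below the other, both barriers taken in electronic energy above the separated molecules at ωB97M-V/def2-TZVP//B3LYP-D3(BJ)/def2-SVP in the gas phase, came out 5.8 kcal/mol too large. For the change of chain on C8, the barrier in electronic energy above the separated molecules at ωB97M-V/def2-TZVP//B3LYP-D3(BJ)/def2-SVP in the gas phase of the methoxycarbonyloxy member lies 4.6 kcal/mol below that of the methoxymethyl member.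

The bond to ask about is N4-C8, at the alkyne carbon that carries the chain, and then N6-C9, at the terminal carbon. Bond orders are Wiberg bond orders in the IAO basis, at B3LYP-D3(BJ)/def2-SVP. Turning to the two forming bonds, N6-C9 at the transition state of the methoxymethyl member, 2.19 Å, and N4-C8, 2.18 Å, are about the same. N4-C8 and N6-C9 are about equally far along at the transition state of the methoxymethyl member. The methoxycarbonyloxy member comes next: N6-C9 at the transition state of the methoxycarbonyloxy member, 2.18 Å, and N4-C8, 2.19 Å, are about the same. N6-C9 and N4-C8 are about equally far along at the transition state of the methoxycarbonyloxy member. Across the pair, the two members are about the same in the N6-C9 distance, the N4-C8 distance, the share of its change in bond order that N6-C9 has made and the share of its change in bond order that N4-C8 has made, all at the transition state. Along the path, the transition state is early in both members.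

The step ends at the products `COCCc1cn(C(=O)OC)nn1` and `COC(=O)OCc1cn(C(=O)OC)nn1`, and for these the reaction energy in electronic energy between the separate, relaxed molecules of the two sides at ωB97M-V/def2-TZVP//B3LYP-D3(BJ)/def2-SVP in the gas phase for the methoxycarbonyloxy member, -70.6 kcal/mol, is lower than that for the methoxymethyl member, -68.1 kcal/mol. Beside the first pair of barriers stands a second pair: the barrier in electronic energy above the separated molecules at B3LYP-D3(BJ)/def2-SVP in the gas phase for the methoxymethyl member, 16.6 kcal/mol, is higher than that for the methoxycarbonyloxy member, 12.4 kcal/mol.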